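`F[C:3]F.C[C:7](C1CCC1)=[CH2:5]`

What does it do to a carbene addition when the group on C7 is a cyclobutyl ring in one reaction and a propanoyl group in the other?

Start with what the two reactions share. Both use the same carbon partner, `F[C:3]F`, with two fluorines on C3. Both bring that carbon up to a double bond, C5-C7, where C5 is a methylene end and C7 carries a methyl group. The cyclobutyl reaction is drawn `F[C:3]F.C[C:7](C1CCC1)=[CH2:5]>>C[C@@:7]1(C2CCC2)[C:3](F)(F)[CH2:5]1`, and the propanoyl reaction `F[C:3]F.CCC(=O)[C:7](C)=[CH2:5]>>CCC(=O)[C@:7]1(C)[C:3](F)(F)[CH2:5]1`. In each, C3-C5 forms, C3-C7 forms, and C5-C7 drops to a single bond. Each drawn product holds a new three-membered ring.

One thing differs: the second group on C7. In one member it is the cyclobutyl ring, and in the other it is the propanoyl group, joined through its carbonyl carbon. C7 gains a bond in this step, and the change sits directly on that reacting atom. What does the swap do to the barrier? How long are the two new bonds at each transition state? What charge sits on each of the three reacting carbons?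

What follows is electronic energy at ωB97M-V/def2-TZVP on geometries from B3LYP-D3(BJ)/def2-SVP in the gas phase, with each barrier counted from the separated molecules, wherever nothing else is named. Take the barrier now. In the calculation, going from the propanoyl member to the cyclobutyl member lowers the barrier in electronic energy above the separated molecules at ωB97M-V/def2-TZVP//B3LYP-D3(BJ)/def2-SVP in the gas phase by 1.9 kcal/mol, from 7.6 kcal/mol to 5.7 kcal/mol.

Next, the two transition states, one bond at a time. The varied group stands on C7. How long is C3-C7 in each? C3-C7 at the transition state of the propanoyl member, 2.62 Å, is longer than that bond at the transition state of the cyclobutyl member, 2.58 Å. And the bond at the methylene end, C3-C5? C3-C5 at the transition state of the propanoyl member, 2.03 Å, is longer than that bond at the transition state of the cyclobutyl member, 1.99 Å. How do the two new bonds stand against each other inside each member? C3-C7 at the transition state of the propanoyl member, 2.62 Å, is longer than C3-C5, 2.03 Å, and C3-C7 at the transition state of the cyclobutyl member, 2.58 Å, is longer than C3-C5, 1.99 Å.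

A word on terms for the rest of this answer: bond orders are Wiberg bond orders in the IAO basis and charges are IAO charges, at B3LYP-D3(BJ)/def2-SVP. Where do these structures stand on the path? The transition state is early in both members. And where does each step end? The reaction energy in electronic energy between the separate, relaxed molecules of the two sides at ωB97M-V/def2-TZVP//B3LYP-D3(BJ)/def2-SVP in the gas phase for the propanoyl member, -49.0 kcal/mol, and that for the cyclobutyl member, -50.0 kcal/mol, are about the same. In the same calculation, the barrier in electronic energy above the separated molecules at B3LYP-D3(BJ)/def2-SVP in the gas phase for the cyclobutyl member, -2.3 kcal/mol, is lower than that for the propanoyl member, -1.1 kcal/mol.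

Then come the charges, atom by atom, with the two members side by side. At C7, the carbon that bears the change, the charge on C7 at the transition state of the cyclobutyl member, 0.07 e, is more positive than that at the transition state of the propanoyl member, 0.00 e. At the methylene end, the charge on C5 at the transition state of the cyclobutyl member, -0.26 e, is more negative than that at the transition state of the propanoyl member, -0.23 e. That leaves C3, the carbene carbon: the charge on C3 at the transition state of the cyclobutyl member, 0.29 e, is more negative than that at the transition state of the propanoyl member, 0.34 e.

Does the charge on C3 go along with the barrier here?

In this pair the lower barrier in electronic energy above the separated molecules at ωB97M-V/def2-TZVP//B3LYP-D3(BJ)/def2-SVP in the gas phase goes with the less positive charge on C3 at the transition state.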